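What sits on the reacting atoms of `CCO[C@H:1]([CH:3]=[CH2:8])[O:7][C:2](N(C)C)=[CH2:6]`? C1 carries an ethoxy group, the vinyl unit made of C3 and C8, and the oxygen O7. O7 leads on to C2, which bears a dimethylamino group and the methylene end C6. The six labelled atoms lie in one chain, so its two ends can meet.

Which bonds must change on the way to `CCO/[CH:1]=[CH:3]/[CH2:8][CH2:6][C:2](N(C)C)=[O:7]`? C6-C8 forms and O7-C1 breaks. C2-O7 rises to a double bond, and so does C1-C3. C6-C2 drops to a single bond, and so does C3-C8. At the transition state the reacting atoms form a ring of six atoms, in the boat shape.

What would one expect for the energies from the structures alone? The forecaster reasoned that the amino group would push C6 toward C8 and would stabilise the growing amide carbonyl. It thought that the ethoxy oxygen would ease the loss of the bond at C1. The forecaster judged that the boat shape would add a cost through eclipsing and through contacts between the ethoxy group and the fragment at C2. The forecaster expected energy to be released, since an amide carbonyl and a conjugated enol ether would be gained.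

How high is the barrier? For what comes next, energies are given in electronic energy at ωB97M-V/def2-TZVP//B3LYP-D3(BJ)/def2-SVP in the gas phase, unless something else is named, and a barrier is counted from the reactant at its lowest located minimum. The calculation finds a barrier in electronic energy above the reactant at its lowest located minimum at ωB97M-V/def2-TZVP//B3LYP-D3(BJ)/def2-SVP in the gas phase that comes to 23.5 kcal/mol. The blind forecast of 28.0 kcal/mol for the barrier in electronic energy above the reactant at its lowest located minimum at ωB97M-V/def2-TZVP//B3LYP-D3(BJ)/def2-SVP in the gas phase lies 4.5 kcal/mol over the calculated value.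

What does the step release? The products lie at a reaction energy of -32.8 kcal/mol in electronic energy between the separate, relaxed molecules of the two sides at ωB97M-V/def2-TZVP//B3LYP-D3(BJ)/def2-SVP in the gas phase. On this quantity, the blind forecast of -24.0 kcal/mol for the reaction energy in electronic energy between the separate, relaxed molecules of the two sides at ωB97M-V/def2-TZVP//B3LYP-D3(BJ)/def2-SVP in the gas phase lies 8.8 kcal/mol over the calculated value.

From where else can the climb be counted? The same saddle point has a barrier in electronic energy above the minimum at the reactant end of the path at ωB97M-V/def2-TZVP//B3LYP-D3(BJ)/def2-SVP in the gas phase that comes to 21.2 kcal/mol.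

What do other levels give on the same geometries? Side by side, the barrier in electronic energy above the reactant at its lowest located minimum in the gas phase, always with the saddle point and the minima on both sides as optimised at B3LYP-D3(BJ)/def2-SVP, comes to 16.2 kcal/mol at B3LYP-D3(BJ)/def2-SVP, 15.6 kcal/mol at B3LYP-D3(BJ)/6-31G(d), 19.2 kcal/mol at PBE0-D3(BJ)/def2-SVP and 23.5 kcal/mol at ωB97M-V/def2-TZVP. Against the geometry's own level, in electronic energy in the gas phase, the change from B3LYP-D3(BJ)/def2-SVP to B3LYP-D3(BJ)/6-31G(d)//B3LYP-D3(BJ)/def2-SVP moves the barrier, counted from the reactant at its lowest located minimum, by 0.7 kcal/mol, which counts as about the same. For the other functional, in electronic energy in the gas phase, the change from B3LYP-D3(BJ)/def2-SVP to PBE0-D3(BJ)/def2-SVP//B3LYP-D3(BJ)/def2-SVP raises the barrier, counted from the reactant at its lowest located minimum, by 3.0 kcal/mol.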